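`N/[N:6]=[C:7](N)/[CH:1]=[CH:5]\N`

One bond has to be made, C5-N6, and none has to be broken outright. The open chain `N/[N:6]=[C:7](N)/[CH:1]=[CH:5]\N` carries the imine-type nitrogen N6 at one end of the reacting atoms and the amino-bearing carbon C5 at the other, with C7 and C1 between them. When C5-N6 forms, the chain closes to `N[N:6]1[C:7](N)=[CH:1][C@H:5]1N`, a ring made of N6, C7, C1 and C5. The drawn structures show what goes along with this closure. C1-C5 drops to a single bond. C7-C1 rises to a double bond. C7-N6 drops to a single bond. N6 keeps its amino group and C7 keeps its own, while C5 becomes a stereocentre that bears an amino group and a hydrogen. At the saddle point the reacting atoms form a ring of four atoms.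

The saddle point and the minima on both sides of it were optimised at B3LYP-D3(BJ)/def2-SVP in the gas phase, and every other level enters as a single point on those structures. Two questions are open. How high is the barrier of this ring closure? How much does the number depend on the level that is named with it? To fix the convention: energies are given in electronic energy at B3LYP-D3(BJ)/def2-SVP in the gas phase, unless something else is named, and a barrier is counted from the minimum at the reactant end of the path.

The shifts come before the barriers, each counted from the level of the geometries. Leaving out the dispersion correction is the nearest change in name, and going from B3LYP-D3(BJ)/def2-SVP to B3LYP/def2-SVP//B3LYP-D3(BJ)/def2-SVP, in electronic energy in the gas phase, moves the barrier, counted from the minimum at the reactant end of the path, by 0.4 kcal/mol, which counts as about the same. Next comes a level with another name and another basis set: going from B3LYP-D3(BJ)/def2-SVP to M06-2X/def2-TZVP//B3LYP-D3(BJ)/def2-SVP, in electronic energy in the gas phase, raises the barrier, counted from the minimum at the reactant end of the path, by 1.8 kcal/mol. For the remaining level, going from B3LYP-D3(BJ)/def2-SVP to ωB97M-V/def2-TZVP//B3LYP-D3(BJ)/def2-SVP, in electronic energy in the gas phase, moves the barrier, counted from the minimum at the reactant end of the path, by 0.1 kcal/mol, which counts as about the same.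

Now the barriers themselves, in the same order of levels: with the saddle point and the minima on both sides kept as optimised at B3LYP-D3(BJ)/def2-SVP, the barrier in electronic energy above the minimum at the reactant end of the path in the gas phase comes to 50.6 kcal/mol at B3LYP-D3(BJ)/def2-SVP, 51.0 kcal/mol at B3LYP/def2-SVP, 52.4 kcal/mol at M06-2X/def2-TZVP and 50.8 kcal/mol at ωB97M-V/def2-TZVP.

What does the closed product cost against the open chain? At the level of the geometries the calculation finds a 33.7 kcal/mol reaction energy in electronic energy between the minima at the two ends of the path at B3LYP-D3(BJ)/def2-SVP in the gas phase. The single point that omits the dispersion correction yields a 33.8 kcal/mol reaction energy in electronic energy between the minima at the two ends of the path at B3LYP/def2-SVP//B3LYP-D3(BJ)/def2-SVP in the gas phase. The third level in the series has a 30.3 kcal/mol reaction energy in electronic energy between the minima at the two ends of the path at M06-2X/def2-TZVP//B3LYP-D3(BJ)/def2-SVP in the gas phase. The series ends with a 29.6 kcal/mol reaction energy in electronic energy between the minima at the two ends of the path at ωB97M-V/def2-TZVP//B3LYP-D3(BJ)/def2-SVP in the gas phase.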